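A: Here is the step: `CO[C@:4]1(C)[CH2:9][CH:8]=[N:6]1>>CO/[C:4](C)=[N:6]/[CH:8]=[CH2:9]`. On the left, C4 carries a methoxy group and a methyl group, and it is bonded to N6 and to the ring methylene C9. Next to C9 stands C8, which bears one hydrogen and is double-bonded to N6.

B: So the reactant is a four-membered ring with one nitrogen in it. What changes on the way to the right-hand side?

A: C9-C4 breaks. The chain on the right runs from the methylene end through C8 and N6 to C4, and C4 keeps its methoxy and methyl groups.

B: And the bonds that remain?

A: C9-C8 rises to a double bond, N6-C4 rises to a double bond, and C8-N6 drops to a single bond.

B: One bond breaks, then, and the others change their drawn order. What do we call this step?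

A: The step drawn here, read from left to right, is a four-electron ring opening of a 1-azetine.

B: Then the questions are these. How high is the saddle point between the two sides? From which point is that height counted? Does the number move with the level or with the medium?

A: The convention comes before any number. The level is ωB97M-V/def2-TZVP//B3LYP-D3(BJ)/def2-SVP in the gas phase and the energies are given in electronic energy, unless something else is named; a barrier is counted from the reactant at its lowest located minimum. For this step, the calculation finds a barrier of 26.0 kcal/mol in electronic energy above the reactant at its lowest located minimum at ωB97M-V/def2-TZVP//B3LYP-D3(BJ)/def2-SVP in the gas phase.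

B: Where else can the count start?

A: At the end of the path itself, and the saddle point then has a barrier of 25.8 kcal/mol in electronic energy above the minimum at the reactant end of the path at ωB97M-V/def2-TZVP//B3LYP-D3(BJ)/def2-SVP in the gas phase.

B: Now the level. What do other methods make of those structures?

A: Keeping the structures of the saddle point and of the minima on both sides as B3LYP-D3(BJ)/def2-SVP gave them, the barrier in electronic energy above the reactant at its lowest located minimum in the gas phase is 22.5 kcal/mol at B3LYP-D3(BJ)/def2-SVP, 26.2 kcal/mol at M06-2X/6-311+G(d,p), 25.8 kcal/mol at M06-2X/def2-TZVP, 26.3 kcal/mol at ωB97X-D/def2-TZVP and 26.0 kcal/mol at ωB97M-V/def2-TZVP.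

B: And the shift for each, against the level that produced the geometries?

A: Take the first method: set against B3LYP-D3(BJ)/def2-SVP, M06-2X/6-311+G(d,p)//B3LYP-D3(BJ)/def2-SVP raises the barrier, counted from the reactant at its lowest located minimum, by 3.7 kcal/mol, both in electronic energy in the gas phase. With its second basis set, set against B3LYP-D3(BJ)/def2-SVP, M06-2X/def2-TZVP//B3LYP-D3(BJ)/def2-SVP raises the barrier, counted from the reactant at its lowest located minimum, by 3.3 kcal/mol, both in electronic energy in the gas phase. Third, set against B3LYP-D3(BJ)/def2-SVP, ωB97X-D/def2-TZVP//B3LYP-D3(BJ)/def2-SVP raises the barrier, counted from the reactant at its lowest located minimum, by 3.8 kcal/mol, both in electronic energy in the gas phase.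

B: What remains is the medium. What does a surrounding continuum do to the count?

A: Two solvents stand in the calculation, each with two continuum models. For the first solvent, going from the gas phase to a conductor-like polarizable continuum model of acetonitrile at B3LYP-D3(BJ)/def2-SVP, in electronic energy, moves the barrier, counted from the reactant at its lowest located minimum, by 0.7 kcal/mol, which counts as about the same. With its other model, going from the gas phase to the SMD (solvation model based on density) continuum model of acetonitrile at B3LYP-D3(BJ)/def2-SVP, in electronic energy, raises the barrier, counted from the reactant at its lowest located minimum, by 1.1 kcal/mol.

B: And the second solvent?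

A: Here, going from the gas phase to a conductor-like polarizable continuum model of toluene at B3LYP-D3(BJ)/def2-SVP, in electronic energy, moves the barrier, counted from the reactant at its lowest located minimum, by 0.3 kcal/mol, which counts as about the same. With its other model, going from the gas phase to the SMD (solvation model based on density) continuum model of toluene at B3LYP-D3(BJ)/def2-SVP, in electronic energy, moves the barrier, counted from the reactant at its lowest located minimum, by 0.8 kcal/mol, which counts as about the same.

B: Where does the step lead, once the saddle point is passed?

A: The step has a reaction energy in electronic energy between the minima at the two ends of the path at B3LYP-D3(BJ)/def2-SVP in the gas phase that comes to -20.5 kcal/mol.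

B: The path has a reaction energy in electronic energy between the minima at the two ends of the path at ωB97M-V/def2-TZVP//B3LYP-D3(BJ)/def2-SVP in the gas phase that comes to -15.2 kcal/mol.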